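Bonds to account for in `c1coc(S[C:9]([O:3][CH2:6][CH:4]=[CH2:5])=[S:2])c1>>c1coc(S[C:9](=[O:3])[S:2][CH2:5][CH:4]=[CH2:6])c1`: S2-C5 has to form and O3-C6 has to break. The step drawn here, read from left to right, is a concerted [3,3] rearrangement of an O-allylic thiono compound to the S-allylic thiolo compound. In the reactant, C9 is the centre: it carries S2 by a double bond, O3 by a single bond, and an unlabelled sulfur by a single bond. That sulfur is bound to a five-membered furan ring, at the ring carbon next to the ring oxygen. O3 bears the allyl chain: C6 is the methylene carbon on oxygen, C4 the middle carbon with one hydrogen, and C5 the terminal methylene carbon, double-bonded to C4. At the saddle point the reacting atoms form a ring of six atoms, chair in shape. New in the product is S2-C5, so S2 now bears the methylene carbon C5. C9-O3 rises to a double bond and S2-C9 drops to a single bond. C6-C4 rises to a double bond, which makes C6 the terminal methylene carbon, and C4-C5 drops to a single bond. Geometries from B3LYP-D3(BJ)/def2-SVP; on them electronic energies in the gas phase, barriers from the reactant at its lowest located minimum. At M06-2X/def2-TZVP this step's barrier is 30.4 kcal/mol, at ωB97M-V/def2-TZVP 29.5 kcal/mol: a move by -0.9 kcal/mol. For that change the class's median is -1.1 kcal/mol over 201 steps computed alike; eight of ten lie between -1.5 kcal/mol and -0.6 kcal/mol; this step lies inside that span. For a next step of this class computed alike, add the class's median to its barrier at M06-2X/def2-TZVP and allow 0.5 kcal/mol either way for the barrier at ωB97M-V/def2-TZVP: the sum lay that near in eight of ten or more of the steps counted. With nothing added this step's barriers at M06-2X/def2-TZVP and at ωB97M-V/def2-TZVP lie 0.9 kcal/mol apart; once the median is added the distance is 0.2 kcal/mol (the sum: 29.3 kcal/mol): within the allowance. None of the 201 steps counted is this step.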